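Question: which molecules stand on the two sides of this step, and which bonds between which named atoms are new or gone?

In `CC[C:6](CC#N)([CH2:1]C)[S@:7](C)=[O:4]`, C6 carries an ethyl group, a cyanomethyl group, the sulfur S7 and C1, the methylene carbon of a second ethyl group. C1 bears a methyl group, the hydrogen H1 and one further hydrogen. S7 bears a methyl group and the oxygen O4, drawn with a double bond to sulfur. The product side holds `CC/[C:6](CC#N)=[CH:1]\C` and `C[S:7][OH:4]`. As drawn, from left to right, this step is a sulfoxide syn elimination.

The first product is an alkene with a cyano group: C6 carries the ethyl and cyanomethyl groups, and C1 carries the methyl group and one hydrogen. The second product is methanesulfenic acid, in which S7 bears a methyl group and a single bond to O4, and O4 bears the former H1. The new bond is H1-O4. H1-C1 breaks, and H1 passes from C1 to O4. C6-S7 breaks, and the one molecule on the left becomes two on the right. C1-C6 rises to a double bond. The sulfur-oxygen bond is drawn double on the left and single on the right.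

The energies are electronic, in the gas phase; a reaction energy is the difference between the separate, relaxed molecules of the two sides; both levels are run on one set of geometries, from B3LYP-D3(BJ)/def2-SVP. The reaction energy of this step is 9.8 kcal/mol at B3LYP-D3(BJ)/def2-SVP, 13.4 kcal/mol at B3LYP-D3(BJ)/def2-TZVP, a shift of +3.6 kcal/mol. For this class (121 counted steps), the median shift is +4.7 kcal/mol, with eight of ten between +2.9 kcal/mol and +6.1 kcal/mol; among those counted, this step lies inside that span. With a further step of this class in hand, the estimate of the reaction energy at B3LYP-D3(BJ)/def2-TZVP is the value at B3LYP-D3(BJ)/def2-SVP plus 4.7 kcal/mol, give or take 1.8 kcal/mol, as far as that span reaches from the median; such a margin covers the move from one level to the other and says nothing of the error left at the second. For this step the rule yields 9.8 kcal/mol plus 4.7 kcal/mol, that is 14.5 kcal/mol; the value computed at B3LYP-D3(BJ)/def2-TZVP is 13.4 kcal/mol, 1.1 kcal/mol away, inside the margin; if the 4.7 kcal/mol is left out, the gap comes to 3.6 kcal/mol.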